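`[Pd+:5]([c:3]1c(c(C)nn1C)S(=O)(=O)/N=C(\NCC)N1N=C[C@@H](CC)C1)(<-[P:4](C(C)C)(C(C)C)C(C)C)<-[OH:1][B-:6]1([c:2]2ccc(cc2)F)OCCO1`

On both sides of the step, Pd5 keeps the pyrazole carbon C3 and the phosphorus P4, the hydroxyl oxygen O1 stays attached to Pd5 and to B6, and the ethanediol ring stays on B6. The whole change reads `[Pd+:5]([c:3]1c(c(C)nn1C)S(=O)(=O)/N=C(\NCC)N1N=C[C@@H](CC)C1)(<-[P:4](C(C)C)(C(C)C)C(C)C)<-[OH:1][B-:6]1([c:2]2ccc(cc2)F)OCCO1>>[Pd:5]([c:3]1n(C)nc(c1S(=O)(/N=C(\NCC)N1C[C@@H](C=N1)CC)=O)C)([c:2]1ccc(F)cc1)(<-[OH:1][B:6]1OCCO1)<-[P:4](C(C)C)(C(C)C)C(C)C`. The change drawn is a transmetalation from a bound boronate. Pd5 at the start carries a formal positive charge and B6 a formal negative charge, and at the end both are neutral. Behind the energies and structures stands OrbMol v2 (a neural network potential). Pd5 carries triisopropylphosphine through P4. C3 sits in a pyrazole ring between a methylated nitrogen and a carbon carrying a sulfonyl group. That sulfonyl group runs through a nitrogen to a carbon carrying an ethylamino group and a dihydropyrazole ring, whose stereocentre holds an ethyl group and stays untouched. B6 starts with O1, the ring oxygens and C2 of a fluorophenyl ring, with fluorine para to C2, and this fluorophenyl group is what moves. The bond Pd5-C2 is completed, and C2-B6 is lost. B6 ends with O1 and the ring oxygens alone, while Pd5 ends with C2, C3, P4 and O1 around it.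

Where does C2 sit before it moves? The drawing leaves it out, but C2 bridges B6 and Pd5 from the start. The shape can now be followed through the first minimum, the transition state and the second minimum. Pd5-C2 goes from 2.32 Å in the first minimum to 2.14 Å in the transition structure and to 2.04 Å in the second minimum. In the first minimum C2-B6 is 1.64 Å, at the saddle point 1.99 Å. What happens to the link between O1 and boron meanwhile? B6-O1 is 1.57 Å in the first minimum, 1.46 Å in the transition structure and 1.39 Å in the second minimum. Does Pd5 keep its hold on O1? In the first minimum Pd5-O1 is 2.11 Å, at the transition state 2.15 Å. How are the atoms on Pd5 arranged at the saddle point? At the transition state the four atoms on Pd5 pair off, C2 across from P4 and O1 across from C3. At the saddle point the angle C3-Pd5-C2 comes to 89°; it is 104° in the first minimum and 83° in the second minimum. What does the phosphorus do along the way? At the saddle point Pd5-P4 reads 2.32 Å; it is 2.27 Å in the first minimum and 2.40 Å in the second minimum. Does the link to the pyrazole take part? Pd5-C3 is 1.97 Å at the saddle, against 1.97 Å in the first minimum and 1.96 Å in the second minimum. The potential imitates ωB97M-V/def2-TZVPD.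

What does the move cost? The scale is gas-phase electronic energy, from the starting minimum. Going forward, the step takes a climb of 9.9 kcal/mol to the saddle point. The barrier comes from one starting conformer. The second minimum faces a barrier of 13.5 kcal/mol for the way back. The end lies 3.6 kcal/mol below the start. The remaining steps of the cycle were not computed.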